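Notes to self. Bonds to make and break in `Fc1ccccc1[C:3](/[CH:6]=[CH:9]\[CH:7]=[CH:4]/[CH:10]=[CH2:5])=[CH2:2]>>Fc1ccccc1/[C:3]1=[CH:6]/[CH:9]=[CH:7]\[CH:4]=[CH:10]/[CH2:5][CH2:2]1`: C5-C2 forms, and it is the one new bond. Each of C3-C2, C9-C6, C4-C7 and C5-C10 drops to a single bond. Each of C6-C3, C7-C9 and C10-C4 rises to a double bond. The chain runs C2, C3, C6, C9, C7, C4, C10, C5, and the fluorophenyl group stands on C3, next to the end at C2. The drawn product holds an eight-membered ring.

The step drawn here, read from left to right, is an 8 pi electrocyclic ring closure of an octatetraene.

The barrier is counted from the lowest conformer of the tetraene; the reactant end of the computed path is a coiled form of the chain that lies above that conformer, so a height counted from that end is smaller and is not the barrier of the reaction.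

Open questions: how high is the saddle point of this step, what happens to that height when the kind of energy changes, and how far do the level and the medium move it?

For the height, here the level is ωB97M-V/def2-TZVP//B3LYP-D3(BJ)/def2-SVP in the gas phase, energies are told in electronic energy and a barrier is measured from the reactant at its lowest located minimum, save where something else is named. Start from the bare number: the climb comes out as a 13.3 kcal/mol barrier above the reactant at its lowest located minimum, in electronic energy at ωB97M-V/def2-TZVP//B3LYP-D3(BJ)/def2-SVP in the gas phase. Zero-point energy enters next, giving a 13.9 kcal/mol barrier above the reactant at its lowest located minimum, in electronic energy with zero-point energy at ωB97M-V/def2-TZVP//B3LYP-D3(BJ)/def2-SVP in the gas phase. Enthalpy comes next, with a 13.0 kcal/mol barrier above the reactant at its lowest located minimum, in enthalpy at ωB97M-V/def2-TZVP//B3LYP-D3(BJ)/def2-SVP in the gas phase.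

The free energy of activation is the free-energy difference between the saddle point and the reactant, the quantity that enters a rate constant in transition state theory. The harmonic treatment arrives at a 15.7 kcal/mol barrier above the reactant at its lowest located minimum, in free energy (harmonic, 1 atm) at ωB97M-V/def2-TZVP//B3LYP-D3(BJ)/def2-SVP in the gas phase. The low-mode treatment then yields a 15.1 kcal/mol barrier above the reactant at its lowest located minimum, in free energy (low modes after Grimme, 1 atm) at ωB97M-V/def2-TZVP//B3LYP-D3(BJ)/def2-SVP in the gas phase. Switching the standard state, the harmonic treatment stands at a 15.7 kcal/mol barrier above the reactant at its lowest located minimum, in free energy (harmonic, 1 M) at ωB97M-V/def2-TZVP//B3LYP-D3(BJ)/def2-SVP in the gas phase, and the low-mode treatment at a 15.1 kcal/mol barrier above the reactant at its lowest located minimum, in free energy (low modes after Grimme, 1 M) at ωB97M-V/def2-TZVP//B3LYP-D3(BJ)/def2-SVP in the gas phase.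

Same structures, other levels. Keeping the structures of the saddle point and of the minima on both sides as B3LYP-D3(BJ)/def2-SVP gave them, the barrier in electronic energy above the reactant at its lowest located minimum in the gas phase is 9.2 kcal/mol at B3LYP-D3(BJ)/def2-SVP, 8.7 kcal/mol at B3LYP-D3(BJ)/6-31G(d), 12.5 kcal/mol at M06-2X/def2-TZVP, 12.3 kcal/mol at ωB97X-D/6-311+G(d,p) and 13.3 kcal/mol at ωB97M-V/def2-TZVP.

Now the shifts against the geometry's own level, one at a time. With B3LYP-D3(BJ)/def2-SVP as the reference, B3LYP-D3(BJ)/6-31G(d)//B3LYP-D3(BJ)/def2-SVP moves the barrier, counted from the reactant at its lowest located minimum, by no more than 0.5 kcal/mol, in electronic energy in the gas phase: the two values count as about the same. Next, with B3LYP-D3(BJ)/def2-SVP as the reference, M06-2X/def2-TZVP//B3LYP-D3(BJ)/def2-SVP gives a barrier, counted from the reactant at its lowest located minimum, that is 3.3 kcal/mol higher, in electronic energy in the gas phase. And the third: with B3LYP-D3(BJ)/def2-SVP as the reference, ωB97X-D/6-311+G(d,p)//B3LYP-D3(BJ)/def2-SVP gives a barrier, counted from the reactant at its lowest located minimum, that is 3.1 kcal/mol higher, in electronic energy in the gas phase.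

Solvent comes last, in two media with two models each. At B3LYP-D3(BJ)/def2-SVP, in electronic energy, a conductor-like polarizable continuum model of acetonitrile in place of the gas phase moves the barrier, counted from the reactant at its lowest located minimum, by 0.8 kcal/mol: the two values count as about the same. At B3LYP-D3(BJ)/def2-SVP, in electronic energy, the SMD (solvation model based on density) continuum model of acetonitrile in place of the gas phase moves the barrier, counted from the reactant at its lowest located minimum, by 0.1 kcal/mol: the two values count as about the same. At B3LYP-D3(BJ)/def2-SVP, in electronic energy, a conductor-like polarizable continuum model of toluene in place of the gas phase moves the barrier, counted from the reactant at its lowest located minimum, by 0.5 kcal/mol: the two values count as about the same. At B3LYP-D3(BJ)/def2-SVP, in electronic energy, the SMD (solvation model based on density) continuum model of toluene in place of the gas phase moves the barrier, counted from the reactant at its lowest located minimum, by 0.3 kcal/mol: the two values count as about the same.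

Where does the step lead? The step carries a reaction energy of -22.4 kcal/mol between the minima at the two ends of the path, in electronic energy at B3LYP-D3(BJ)/def2-SVP in the gas phase. The step has a reaction energy of -24.8 kcal/mol between the minima at the two ends of the path, in electronic energy at ωB97M-V/def2-TZVP//B3LYP-D3(BJ)/def2-SVP in the gas phase.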